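`FC(F)(F)c1ccc([N:4]=[N+:9]=[N-:6])cc1.C[C:5]#[C:8]Br>>C[c:5]1[n:6][n:9][n:4](-c2ccc(C(F)(F)F)cc2)[c:8]1Br`

`CC(C)(C)[N:4]=[N+:9]=[N-:6].C[C:5]#[C:8]Br>>CC(C)(C)[n:4]1[n:9][n:6][c:5](C)[c:8]1Br`

As drawn, from left to right, either reaction is a 1,3-dipolar cycloaddition of an azide to an alkyne.

What stays the same in both: the alkyne partner, the azide chain and the bonds made. The alkyne is a three-carbon chain with a methyl group on C5, a bromine on C8, and the triple bond between C5 and C8. The azide is a chain of three nitrogens: N4 carries the organic group, N9 sits in the middle with the formal plus charge, and N6 is the free end with the formal minus charge.

Two bonds form in each reaction: N4-C8 closes onto the bromine-bearing carbon, and N6-C5 closes onto the methyl-bearing carbon. Nothing is drawn as breaking, and nothing leaves. N4, N9, N6, C5 and C8 end up as a five-membered ring, a triazole.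

The one thing changed is the group on N4. N4 gains a bond, so this group sits directly on a reacting atom. In the 4-(trifluoromethyl)phenyl member, N4 is bonded to a carbon of a benzene ring, and the trifluoromethyl group stands para to that carbon. In the tert-butyl member, N4 is bonded to a quaternary carbon carrying three methyl groups.

Each product is the triazole with that member's group on N4. Note for later: bromine on C8 is next to N4, and methyl on C5 is next to N6.

No structure is optimised anew for the other kind of energy: geometries and harmonic frequencies are those of B3LYP-D3(BJ)/def2-SVP; a barrier means, for both members, the height above the separated molecules; at 1.0 kcal/mol or less a gap counts as too close to call; the level and the medium stay the same throughout: B3LYP-D3(BJ)/def2-SVP, in the gas phase; for the free energies every molecule counts as an ideal gas at 1 atm and 298.15 K; from two separated molecules a barrier in free energy also counts the free motion that is lost when the two move as one at the saddle point, which the electronic energy leaves out.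

In electronic energy the barrier is 15.4 kcal/mol for the 4-(trifluoromethyl)phenyl member and 16.3 kcal/mol for the tert-butyl member, a gap of 0.9 kcal/mol: too close to call.

In free energy the calculation gives 27.3 kcal/mol for the 4-(trifluoromethyl)phenyl member and 28.5 kcal/mol for the tert-butyl member: the 4-(trifluoromethyl)phenyl member has the lower barrier, by 1.2 kcal/mol.

Between electronic energy and free energy the two barriers move by +11.9 kcal/mol (the 4-(trifluoromethyl)phenyl member) and +12.2 kcal/mol (the tert-butyl member): the gap (the tert-butyl member's barrier less the 4-(trifluoromethyl)phenyl member's) goes from +0.9 kcal/mol to +1.2 kcal/mol and so moves by 0.3 kcal/mol.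

With 420 pairs of 327 reactions of this class counted, by size, the median move is 12.5 kcal/mol for a barrier and 0.5 kcal/mol for a gap, and eight gaps of ten move by 1.0 kcal/mol or less; where the gap is called in electronic energy, in 226 pairs, the order holds in free energy in 165, turns in 3 and is too close to call in 58; the count takes in this pair too.

If a further pair of this class is in question, the gap in free energy is usually found within 1.0 kcal/mol of the gap in electronic energy; the barriers themselves move at least twice as far: 12.5 kcal/mol in the median against 0.5 kcal/mol; these numbers leave aside how near the harmonic treatment comes to the truth.

Worked on this pair: a move of 0.3 kcal/mol, within the allowance of 1.0 kcal/mol; in electronic energy the two are too close to call; in free energy the 4-(trifluoromethyl)phenyl member has the lower barrier.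

How often such an estimate holds was counted on some computed cases of the class; for further cases it may hold less often.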